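Start with the drawing: `O=C1CCC[CH:2]=[C:8]1F.FC(F)(F)[C:4](=[O:1])[O:5][OH:6]>>O=C1CCC[C@@H:2]2[C@@:8]1(F)[O:6]2.FC(F)(F)[C:4]([OH:1])=[O:5]`. The ring partner is `O=C1CCC[CH:2]=[C:8]1F`, a six-membered ring ketone. Fluorine sits on C8, next to the ketone carbon, and C2 carries a hydrogen. The oxidant here is a peracid with a trifluoromethyl group on C4, and the other member swaps that group for a methyl group, in `C[C:4](=[O:1])[O:5][OH:6]`. Everything else stays the same. As drawn, C2-O6 and C8-O6 form, O6-O5 breaks, O6-H6 breaks and H6-O1 forms, the C2-C8 and C4-O1 double bonds drop to single bonds, and C4-O5 rises to a double bond. C4 keeps its neighbours, so the varied group stands one atom away from O1 and O5, both of which are reacting atoms.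

The forecaster reasoned that the ring alkene was a weak nucleophile, so the electrophilic power of O6 would matter all the more. The forecaster expected the trifluoromethyl group to withdraw strongly by induction and to weaken the O6-O5 bond. It reasoned that a methyl group would do the opposite and make a sluggish oxidant. The forecaster expected the trifluoromethyl member to have the lower barrier, and it guessed how wide the gap would be.

What follows is electronic energy at ωB97M-V/def2-TZVP on geometries from B3LYP-D3(BJ)/def2-SVP in the gas phase, with each barrier counted from the separated molecules, wherever nothing else is named. The blind forecast that the trifluoromethyl member would have the lower barrier holds: the barrier in electronic energy above the separated molecules at ωB97M-V/def2-TZVP//B3LYP-D3(BJ)/def2-SVP in the gas phase for the methyl member, 26.0 kcal/mol, is higher than that for the trifluoromethyl member, 20.1 kcal/mol. On the width of the gap, the blind forecast of 5.0 kcal/mol for the gap by which the trifluoromethyl member would lie below the other, both barriers taken in electronic energy above the separated molecules at ωB97M-V/def2-TZVP//B3LYP-D3(BJ)/def2-SVP in the gas phase, came out 0.9 kcal/mol too small, which counts as a hit. From one member to the other, the barrier in electronic energy above the separated molecules at ωB97M-V/def2-TZVP//B3LYP-D3(BJ)/def2-SVP in the gas phase of the methyl member lies 5.9 kcal/mol above that of the trifluoromethyl member. For comparison, the barrier in electronic energy above the separated molecules at B3LYP-D3(BJ)/def2-SVP in the gas phase for the methyl member, 13.3 kcal/mol, is higher than that for the trifluoromethyl member, 7.9 kcal/mol.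

Now the transition states themselves, where the charges are IAO charges and the bond orders are of Wiberg's kind, in the IAO basis, at B3LYP-D3(BJ)/def2-SVP. O5 stands on C4. The next bond to ask about is O6-O5. Set against the new bond at C8, at the transition state of the trifluoromethyl member, C8-O6 is less advanced than O6-O5, and O6-O5 is further along than C8-O6 at the transition state of the methyl member. Set against the new bond to H6, at the transition state of the trifluoromethyl member, O6-O5 is further along than H6-O1, and at the transition state of the methyl member, O6-O5 is further along than H6-O1. Then the hydrogen itself. At the transition state of the trifluoromethyl member, O6-H6 is less advanced than C2-O6, and at the transition state of the trifluoromethyl member, H6-O1 is less advanced than C2-O6. For the other peracid, C2-O6 is further along than O6-H6 at the transition state of the methyl member, and at the transition state of the methyl member, H6-O1 and O6-H6 are about equally far along.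

Stepping back to the whole set of bonds, the transition state is early in both members. The mean share of their change in bond order that the several forming and breaking bonds have made at the transition state of the trifluoromethyl member, 25%, is smaller than that at the transition state of the methyl member, 31%. On how evenly they change, the synchronicity at the transition state of the methyl member, 0.74, is larger than that at the transition state of the trifluoromethyl member, 0.66. At the atoms of the ring and the transferred atoms, the two members are about the same in the charge on C2, the charge on C8, the charge on O6 and the charge on H6, all at the transition state. The carbonyl oxygen of the peracid is another matter: the charge on O1 at the transition state of the trifluoromethyl member, -0.46 e, is more positive than that at the transition state of the methyl member, -0.50 e. For the end of the step, the reaction energy in electronic energy between the separate, relaxed molecules of the two sides at ωB97M-V/def2-TZVP//B3LYP-D3(BJ)/def2-SVP in the gas phase for the trifluoromethyl member, -55.0 kcal/mol, is lower than that for the methyl member, -51.6 kcal/mol. Back at the oxygen that departs with the varied group, the charge on O5 at the transition state of the trifluoromethyl member, -0.31 e, is more positive than that at the transition state of the methyl member, -0.35 e.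

Does the charge on O5 go along with the barrier in this pair?

In this pair the lower barrier in electronic energy above the separated molecules at ωB97M-V/def2-TZVP//B3LYP-D3(BJ)/def2-SVP in the gas phase goes with the less negative charge on O5 at the transition state.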